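`O=c1o[cH:5][cH:9][cH:7][c:8]1F.[CH:2]#[CH:4]>>O=C1O[C@H:5]2[CH:9]=[CH:7][C@:8]1(F)[CH:2]=[CH:4]2`

`O=c1o[cH:5][cH:9][cH:7][c:8]1F.CS[C:2]#[CH:4]>>CS[C:2]1=[CH:4][C@H:5]2OC(=O)[C@:8]1(F)[CH:7]=[CH:9]2`

The pair shown is made of two reactions of a single class: from left to right as drawn, a Diels-Alder reaction of a 2-pyrone with an alkyne each time.

Both reactions start from the same ring, a fluorinated pyrone: fluorine on C8, the ring oxygen on C5, and C7 and C9 between these carbons. On the left-hand side of the hydrogen member this ring stands beside the bare alkyne, with C2 and C4 as its two carbons. On the left-hand side of the methylthio member it stands beside an alkyne with the methylthio group on C2. The right-hand side of each is one bridged bicyclic molecule. It has two bonds that the left-hand side lacks: C8-C2 forms and C5-C4 forms. Every pair of atoms bonded on the left is still bonded on the right. C9-C5 drops to a single bond, C8-C7 drops to a single bond, C7-C9 rises to a double bond, and C2-C4 drops to a double bond. The ring oxygen and the carbonyl carbon now make a bridge between C5 and C8. The one group changed stands on C2: a hydrogen in the hydrogen member, the methylthio group in the methylthio member. On the left that group sits on C2, an alkyne carbon whose bonds change. On the right it sits on C2 again, on the atom that carries the new bond to C8.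

One definition serves both members: right-hand side less left-hand side, taken between the separate, relaxed molecules of the two sides; the four numbers rest on the structures optimised at B3LYP-D3(BJ)/def2-SVP; which member has the lower, that is the more negative, reaction energy is said only for differences above 1.0 kcal/mol; only the level changes; the reaction energies stay electronic and in the gas phase.

At M06-2X/def2-TZVP the reaction energy of the hydrogen member is -36.8 kcal/mol and that of the methylthio member -35.4 kcal/mol: the hydrogen member is lower in reaction energy by 1.4 kcal/mol.

The hydrogen member's reaction energy at ωB97M-V/def2-TZVP amounts to -40.9 kcal/mol, the methylthio member's to -40.3 kcal/mol; with a difference of 0.6 kcal/mol no lower member is named.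

Run the methylthio member's reaction forwards and the hydrogen member's backwards, on paper: the energy of that exchange is the methylthio member's reaction energy less the hydrogen member's.

The step from M06-2X/def2-TZVP to ωB97M-V/def2-TZVP changes the reaction energy of the hydrogen member by -4.1 kcal/mol and that of the methylthio member by -4.9 kcal/mol; that takes the difference from +1.4 kcal/mol to +0.6 kcal/mol: a change of 0.8 kcal/mol.

Within the class (533 counted pairs from 315 reactions), by size, reaction energies shift by 4.8 kcal/mol in the median and differences change by 0.5 kcal/mol; eight in ten differences change by no more than 0.8 kcal/mol; ranking is possible at M06-2X/def2-TZVP for 421 pairs: at ωB97M-V/def2-TZVP the ranking comes out the same in 389, opposite in none, too close to call in 32; this pair is part of that count.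

If the pair is a new one of this class, take the difference at ωB97M-V/def2-TZVP to be its value at M06-2X/def2-TZVP: within 0.8 kcal/mol of that value eight times out of ten; the ranking is kept in 389 of 421 ranked pairs; for a single reaction energy the median shift is 4.8 kcal/mol, two times the difference's 0.5 kcal/mol or more; whether either level is right in itself, these counts do not say.

The rule, applied to this pair, misses by 0.8 kcal/mol, within the 0.8 kcal/mol allowed; at M06-2X/def2-TZVP the lower reaction energy belongs to the hydrogen member; at ωB97M-V/def2-TZVP the call is too close.

How often such an estimate holds was counted on some computed cases of the class; for further cases it may hold less often.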